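On the left of `COC[S:8]C.Fc1cc(F)cc([C:1](=[O:4])[O:6][OH:2])c1>>COC[S@:8](C)=[O:2].Fc1cc(F)cc([C:1]([OH:4])=[O:6])c1`, the sulfur S8 of `COC[S:8]C` carries two carbon groups: a methyl group and a methoxymethyl group, whose methylene carbon stands between S8 and an ether oxygen. S8 bears no oxygen and no hydrogen. The other molecule, `[O:4]=[C:1]([O:6][OH:2])c1cc(F)cc(F)c1`, is a peracid. Its carbon C1 carries a benzene ring, a doubly bonded O4 and a singly bonded O6. O6 is joined to O2, and O2 bears H2, so O2 is the outer oxygen of the peroxide link and O6 the inner one. The ring has two fluorines, each in a meta position to the ring carbon that bears C1. As drawn, from left to right, this step is an oxidation of a sulfide or thiophene at sulfur by a peracid.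

At the sulfur, the S8-O2 bond forms and the O2-O6 bond breaks. Of all the atoms of the peracid, O2 alone passes to the sulfide. H2 stays on the acid part but moves to another oxygen: the O2-H2 bond breaks and the H2-O4 bond forms. C1 keeps its ring and both of its oxygens, and the two oxygens trade roles: the O6-C1 bond rises to a double bond and the C1-O4 bond drops to a single bond. The methylene carbon, the ether oxygen, the methyl group and both fluorines carry no changing bond. New on the right is the sulfoxide `COC[S@:8](C)=[O:2]`, drawn with a defined configuration at S8, which now bears three groups; the peracid has become the carboxylic acid `O=C(O)c1cc(F)cc(F)c1`.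

Geometries from B3LYP-D3(BJ)/def2-SVP; on them electronic energies in the gas phase, barriers from the separated molecules. At M06-2X/def2-TZVP this step's barrier is 18.0 kcal/mol, at ωB97M-V/def2-TZVP 14.7 kcal/mol: a move by -3.3 kcal/mol. For that change the class's median is -3.1 kcal/mol over 68 steps computed alike; eight of ten lie between -3.6 kcal/mol and -2.9 kcal/mol; this step lies inside that span. The barrier at M06-2X/def2-TZVP with the class's median added came within 0.5 kcal/mol of the barrier at ωB97M-V/def2-TZVP in eight of ten or more of these steps: allow for as much on a next step of the class. For this step too the sum came within the allowance: 14.9 kcal/mol, 0.2 kcal/mol from its barrier at ωB97M-V/def2-TZVP; with nothing added the two barriers lie 3.3 kcal/mol apart; this step is one of the 68 steps counted.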